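`C[SiH:3](C)[CH2:2]/[CH:7]=[CH:4]/Oc1ccccc1>>C[SiH:3](C)[C@H:4](Oc1ccccc1)[CH:7]=[CH2:2]`

`C[SiH:3](C)[CH2:2]/[CH:7]=[CH:4]/c1cccc([N+](=O)[O-])c1>>C[SiH:3](C)[C@H:4](c1cccc([N+](=O)[O-])c1)[CH:7]=[CH2:2]`

The two reactions drawn here belong to one class: read from left to right, each is a 1,3-silyl shift of an allylsilane.

The single change between the two structures is the group on C4: a phenoxy group in the phenoxy member, a 3-nitrophenyl group in the 3-nitrophenyl member. In the phenoxy member an oxygen atom links C4 to an unsubstituted benzene ring; in the 3-nitrophenyl member C4 is bonded directly to a carbon of a benzene ring, and a nitro group stands meta to that carbon. The rest of the two reactants is identical. Si3 carries two methyl groups and one hydrogen and is bonded to the methylene carbon C2. C2 is bonded to C7, and C7 is double-bonded to C4, with C2 and the varied group drawn trans across that double bond. C4 and C7 each carry one hydrogen. In both reactions, Si3 passes from one end of the three-carbon chain to the other: the Si3-C4 bond forms and the Si3-C2 bond breaks. C7-C4 drops to a single bond, and C2-C7 rises to a double bond. The varied group sits directly on C4, an atom that gains a bond to silicon. In each product, C4 is a stereocentre drawn in one configuration, bearing Si3, one hydrogen, the varied group and C7. C7 and C2 make up a vinyl group with C2 as its methylene end, and Si3 keeps its two methyl groups and its hydrogen.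

The zero of both barriers is the reactant at its lowest located minimum; electronic energy and the gas phase apply to every barrier here; gaps of 1.0 kcal/mol or less are left uncalled; no structure is optimised anew for either level: the geometries are those of B3LYP-D3(BJ)/def2-SVP.

The barriers at B3LYP-D3(BJ)/def2-SVP are 53.1 kcal/mol for the phenoxy member and 46.9 kcal/mol for the 3-nitrophenyl member: the two lie 6.2 kcal/mol apart, and the 3-nitrophenyl member has the lower barrier.

At ωB97M-V/def2-TZVP, the phenoxy member has a barrier of 51.7 kcal/mol and the 3-nitrophenyl member one of 46.8 kcal/mol; the gap is 4.9 kcal/mol, and the lower barrier is the 3-nitrophenyl member's.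

The barriers move by -1.4 kcal/mol for the phenoxy member and by -0.1 kcal/mol for the 3-nitrophenyl member between B3LYP-D3(BJ)/def2-SVP and ωB97M-V/def2-TZVP; taken as the 3-nitrophenyl member's barrier less the phenoxy member's, the gap is -6.2 kcal/mol at B3LYP-D3(BJ)/def2-SVP and -4.9 kcal/mol at ωB97M-V/def2-TZVP, a move of 1.3 kcal/mol.

Taking the counted pairs of the class together, 245 pairs of 186 reactions, barriers move by 0.8 kcal/mol in the median, gaps by 0.5 kcal/mol, each taken without its sign; in eight of ten pairs the gap moves by 1.5 kcal/mol at most; among the 158 pairs with a called gap at B3LYP-D3(BJ)/def2-SVP the order is the same at ωB97M-V/def2-TZVP for 135, the other way round for none and too close to call for 23; this pair is among those counted.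

Should a further pair of this class come up, the gap at B3LYP-D3(BJ)/def2-SVP carries over to ωB97M-V/def2-TZVP as it is, within 1.5 kcal/mol in eight cases of ten; the barriers themselves move somewhat further: 0.8 kcal/mol in the median against 0.5 kcal/mol, less than twice as far; how true either level is lies outside these numbers.

For this pair the gap's move is 1.3 kcal/mol: within the 1.5 kcal/mol that covers eight cases of ten; and the order stands: the lower barrier is the 3-nitrophenyl member's at B3LYP-D3(BJ)/def2-SVP and at ωB97M-V/def2-TZVP.

How often such an estimate holds was counted on some computed cases of the class; for further cases it may hold less often.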